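Note to self: the forecaster saw only the structures, the bonds that change, the level and the medium, and it saw no number of the calculation. The drawn reaction is `F[C:4]([CH:9]=[CH2:8])=[CH2:7].Fc1ccc(C[CH:6]=[O:5])cc1>>Fc1ccc(C[C@@H:6]2[CH2:7][C:4](F)=[CH:9][CH2:8][O:5]2)cc1`. As drawn, from left to right, this step is a hetero-Diels-Alder reaction of a diene with a heterodienophile. Partner A is `[CH2:8]=[CH:9][C:4](=[CH2:7])F`, which bears C4, C7, C8 and C9, and partner B is `[O:5]=[CH:6]Cc1ccc(F)cc1`, which bears O5 and C6.

Reading the drawing: two bonds form, C7-C6 and C8-O5. C4-C9 rises to a double bond. C7-C4 and C9-C8 each drop to a single bond, and so does C6-O5, the carbon-oxygen double bond of the aldehyde. The product has a six-membered ring made of O5, C6, C7, C4, C9 and C8. The fluorine stays on C4 and the benzyl group stays on C6.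

Now the forecaster's line of thought. The forecaster reasoned that an aldehyde is a poor partner for a diene with no catalyst around. The diene should carry no activating group beyond its fluorine. The forecaster reasoned that this fluorine feeds electron density into C7 and that C7 is the more nucleophilic end of the diene. The aldehyde carbon C6 should be the electrophilic end of its partner. The forecaster concluded that C7-C6 would be considerably more advanced at the saddle point and that C8-O5 would close later. The forecaster expected C8-O5 to stay noticeably longer than C7-C6 there. The barrier should come mainly from the reluctance of a carbonyl group to engage a diene and from the cost of bending the diene. The forecaster expected a saddle point in the middle of the path because the ring would be only partly formed there and the diene only partly disrupted.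

Before any energy, the shape. The reacting atoms form a ring of six atoms at the transition state, on the exo path, with a single imaginary frequency of 540i cm-1. The path runs in one stage. The optimised structure has C7-C6 measuring 2.03 Å at the transition state. The forecast of 2.05 Å for C7-C6 proved 0.02 Å too long, which counts as a hit. Turning to the oxygen end, the saddle point has C8-O5 measuring 2.06 Å. The forecast of 2.35 Å for C8-O5 proved 0.29 Å too long.

For what comes next, by bond order is meant the Wiberg bond order in the IAO basis, by charge the IAO charge, at B3LYP-D3(BJ)/def2-SVP. The bond order of C8-O5 at the transition state, 0.33, is smaller than that of C7-C6, 0.48. Inside the diene the saddle point carries a C4-C9 bond order of 1.36 at the transition state, a C7-C4 bond order of 1.37 and a C9-C8 bond order of 1.50. The carbonyl unit carries a C6-O5 bond order of 1.44. C7-C6 makes up 65% of the stretching of the two forming bonds in the imaginary mode, and C8-O5 makes up 35% of the stretching of the two forming bonds in the imaginary mode. C7-C6 stands at 49% of its change in bond order at the transition state, and C8-O5 stands at 34% of its change in bond order. The two forming bonds have made 42% of their change in bond order on average. The blind forecast that the transition state would be central holds: the saddle point is central.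

As for charge between the molecules, partner A has given up 0.21 e of charge at the transition state, and partner B has taken up 0.21 e of charge at the transition state. On the frontier orbitals, the gap from the HOMO of partner B to the LUMO of partner A at B3LYP-D3(BJ)/def2-SVP, 5.4 eV, is smaller than the gap from the HOMO of partner A to the LUMO of partner B at B3LYP-D3(BJ)/def2-SVP, 5.7 eV.

Energy comes at the end of these notes. Unless the sentence names something else, read every energy as electronic energy at ωB97M-V/def2-TZVP on geometries from B3LYP-D3(BJ)/def2-SVP in the gas phase and every barrier as measured from the separated molecules. Across the whole step the calculation gives a reaction energy of -28.4 kcal/mol between the separate, relaxed molecules of the two sides, in electronic energy at ωB97M-V/def2-TZVP//B3LYP-D3(BJ)/def2-SVP in the gas phase. Next, the price of reaching the saddle point. The electronic distortion energy of partner B at B3LYP-D3(BJ)/def2-SVP in the gas phase, 15.1 kcal/mol, is smaller than that of partner A, 26.5 kcal/mol. The 26.5 kcal/mol of electronic energy to distort partner A, the 15.1 kcal/mol of electronic energy to distort partner B and the electronic interaction energy of -24.3 kcal/mol between them add up to the barrier of 17.3 kcal/mol in electronic energy above the separated molecules at B3LYP-D3(BJ)/def2-SVP in the gas phase. The barrier for this step comes out as a barrier of 23.3 kcal/mol above the separated molecules, in electronic energy at ωB97M-V/def2-TZVP//B3LYP-D3(BJ)/def2-SVP in the gas phase, and the blind forecast of 28.0 kcal/mol for the barrier in electronic energy above the separated molecules at ωB97M-V/def2-TZVP//B3LYP-D3(BJ)/def2-SVP in the gas phase proved 4.7 kcal/mol too high.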